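In the open-chain reactant `C[C:6](C)=[N:4][CH:7]=[C:3]=N`, C6 carries two methyl groups and is drawn with a double bond to N4. N4 is singly bonded to C7, which bears one hydrogen. C7 is drawn with a double bond to C3, and C3 is in turn doubly bonded to a terminal nitrogen that bears one hydrogen. C6 and C3 are thus the two ends of a chain of four atoms. In the product `[H]/N=[C:3]1/[CH:7]=[N:4][C:6]1(C)C` these two ends are joined. The C6-C3 bond forms, C6-N4 drops to a single bond, C7-N4 rises to a double bond, and C7-C3 drops to a single bond. The terminal nitrogen keeps its double bond to C3 and stays outside the new ring, and both methyl groups remain on C6. At the saddle point the reacting atoms C6, N4, C7 and C3 form a ring of four atoms. The saddle point and the minima on both sides of it were optimised at B3LYP-D3(BJ)/def2-SVP, and each of the remaining levels enters as a single point on these structures. How high is the barrier for this ring closure, and by how much does the number move when the level is changed? What does each level give for the energy of the ring relative to the open chain? One convention comes ahead of the energies: unless something else is named, an energy here is an electronic energy at B3LYP-D3(BJ)/def2-SVP in the gas phase, and a barrier is counted from the minimum at the reactant end of the path. For the climb from the open chain to the saddle point, with the saddle point and the minima on both sides kept as optimised at B3LYP-D3(BJ)/def2-SVP, the barrier in electronic energy above the minimum at the reactant end of the path in the gas phase comes to 35.7 kcal/mol at B3LYP/def2-SVP, 38.4 kcal/mol at M06-2X/def2-TZVP, 35.7 kcal/mol at ωB97M-V/def2-TZVP and 35.2 kcal/mol at B3LYP-D3(BJ)/def2-SVP.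

The energy of the step is taken in the same order of levels. The calculation gives a reaction energy of 0.1 kcal/mol in electronic energy between the minima at the two ends of the path at B3LYP-D3(BJ)/def2-SVP in the gas phase. Next comes a reaction energy of 0.8 kcal/mol in electronic energy between the minima at the two ends of the path at B3LYP/def2-SVP//B3LYP-D3(BJ)/def2-SVP in the gas phase. The third value is a reaction energy of -1.2 kcal/mol in electronic energy between the minima at the two ends of the path at M06-2X/def2-TZVP//B3LYP-D3(BJ)/def2-SVP in the gas phase. The fourth is a reaction energy of -4.8 kcal/mol in electronic energy between the minima at the two ends of the path at ωB97M-V/def2-TZVP//B3LYP-D3(BJ)/def2-SVP in the gas phase.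

The shifts of the barrier against the level of the geometries come next. According to the calculation, going from B3LYP-D3(BJ)/def2-SVP to B3LYP/def2-SVP//B3LYP-D3(BJ)/def2-SVP, in electronic energy in the gas phase, moves the barrier, counted from the minimum at the reactant end of the path, by 0.5 kcal/mol, which counts as about the same. For the next functional, going from B3LYP-D3(BJ)/def2-SVP to M06-2X/def2-TZVP//B3LYP-D3(BJ)/def2-SVP, in electronic energy in the gas phase, raises the barrier, counted from the minimum at the reactant end of the path, by 3.2 kcal/mol. For the remaining one, going from B3LYP-D3(BJ)/def2-SVP to ωB97M-V/def2-TZVP//B3LYP-D3(BJ)/def2-SVP, in electronic energy in the gas phase, moves the barrier, counted from the minimum at the reactant end of the path, by 0.5 kcal/mol, which counts as about the same.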